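The reactant `CN(C)/[CH:9]=[CH:8]/[O:1][CH2:4]/[CH:3]=[CH:7]/C` is an ether. Its oxygen O1 carries on one side the methylene carbon C4 of a methyl-substituted allyl group and on the other side the alkene carbon C8. C8 is doubly bonded to C9, and C9 bears a dimethylamino group. On the allyl side C4 is joined to C3, C3 is doubly bonded to C7, and C7 bears a methyl group. In the product `CN(C)[C@H:9]([C@@H:7](C)[CH:3]=[CH2:4])[CH:8]=[O:1]` the chain is joined differently. C9-C7 forms as a new carbon-carbon bond, and O1-C4 breaks. C8-O1 rises to a double bond, the carbonyl of an aldehyde, and C4-C3 rises to a double bond at the end of the chain. C9-C8 drops to a single bond, and C3-C7 drops to a single bond. C9 and C7 become neighbouring stereocentres. At the transition state the reacting atoms form a ring of six atoms in a chair shape.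

From the structures alone a forecaster worked out what should happen. The forecaster reasoned that the dimethylamino group on C9 is a strong donor and should assist the flow of electrons toward C7. It thought that the positive character growing on the allyl side would be tolerated, and that the methyl group on C7 would add a small cost. The forecaster concluded that the barrier should lie below that of the unsubstituted parent ether. On timing, the forecaster argued that shifts of this type are somewhat dissociative, so the carbon-oxygen bond should loosen ahead of the making of the carbon-carbon bond. It thought that the oxygen side could take up the growing electron density while the allyl side would become cation-like. The forecaster assumed a moderately exothermic reaction and therefore expected a transition state midway along the coordinate. With a single transition state and no intermediate, the path was expected to run as one continuous stage.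

Two conventions come before the numbers: barriers are counted from the minimum at the reactant end of the path; unless something else is named they are given in electronic energy, in the gas phase, at B3LYP-D3(BJ)/def2-SVP. Further, by bond order is meant the Wiberg bond order in the IAO basis, by charge the IAO charge.

The path is followed from the reactant end, with attention on the two bonds that are made and broken. On the way up, the thing to look at is the ether linkage set against the gap between the two carbon termini: 26% into the stretch of the path in which the bonds change, the electronic energy at B3LYP-D3(BJ)/def2-SVP in the gas phase stands at 18.8 kcal/mol above the minimum at the reactant end of the path; C9-C7 is 2.60 Å long (bond order 0.14), O1-C4 is 1.90 Å long (0.51). The next question is where the top of the profile lies: the transition state lies at 39% of the stretch of the path in which the bonds change. The climb to it is a barrier in electronic energy above the minimum at the reactant end of the path at B3LYP-D3(BJ)/def2-SVP in the gas phase that comes to 20.3 kcal/mol. A single-point energy on the same geometries yields a barrier in electronic energy above the minimum at the reactant end of the path at ωB97M-V/def2-TZVP//B3LYP-D3(BJ)/def2-SVP in the gas phase that comes to 29.0 kcal/mol. As to the height, the blind forecast of 26.0 kcal/mol for the barrier in electronic energy above the minimum at the reactant end of the path at B3LYP-D3(BJ)/def2-SVP in the gas phase lies 5.7 kcal/mol over the calculated value.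

Beyond the top the same two distances are worth reading again: 49% into the stretch of the path in which the bonds change, the electronic energy at B3LYP-D3(BJ)/def2-SVP in the gas phase stands at 19.7 kcal/mol above the minimum at the reactant end of the path; C9-C7 is 2.38 Å long (bond order 0.33), O1-C4 is 2.22 Å long (0.22). The midpoints of the two changes locate them on the path: O1-C4 is half changed at 28% of the stretch of the path in which the bonds change, and C9-C7 is half changed at 63% of that stretch. On the sequence: the blind forecast that O1-C4 would change before C9-C7 along the path holds: along the path C9-C7 lags behind O1-C4. The forecast that the transition state would be central holds: judged by how far the bond changes have come, the transition state is central. Regarding the course of the path as a whole, the forecast that the path would run in one stage holds: along the path the bonds change in one stage.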